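Question: what happens along the path of the step `O=[S:1]1(=O)[CH2:8][CH:5]=[CH:3][C:2](c2cccc(Cl)c2)=[CH:4][CH2:10]1>>O=[S:1]=O.Clc1cccc(/[C:2](=[CH:3]/[CH:5]=[CH2:8])[CH:4]=[CH2:10])c1`, how high is its barrier, and where does its transition state lie?

S1 carries two oxygen atoms and is bonded to the methylene carbons C8 and C10. C8 is joined to C5, which is double-bonded to C3; C10 is joined to C4, which is double-bonded to C2. C2 is also bonded to C3 and bears the chlorophenyl group. The ring of the reactant has seven atoms. As drawn, C8-S1 breaks and C10-S1 breaks. C8-C5 rises to a double bond, C3-C2 rises to a double bond and C4-C10 rises to a double bond. C5-C3 drops to a single bond and C2-C4 drops to a single bond. The step drawn here, read from left to right, is a cheletropic loss of sulfur dioxide from a 2,7-dihydrothiepine 1,1-dioxide to a hexa-1,3,5-triene whose middle double bond is cis along the chain.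

From these structures a forecaster expected both carbon-sulfur bonds to break through a single transition state, in one stage and with no intermediate. The forecaster reasoned that stretching C10-S1 would spread developing character over C10, C4 and C2, and that the chlorophenyl group on C2 could delocalize it. Stretching C8-S1 would place that character on C8, C5 and C3 with no such help, so C10-S1 should change before C8-S1. The forecaster argued that weak carbon-sulfur bonds would give way to a conjugated triene and a very stable small molecule, and that the barrier should be moderate. The forecaster concluded that a strongly exothermic step breaking weak bonds should have a central transition state.

Now the path itself. Unless something else is named, an energy here is an electronic energy at B3LYP-D3(BJ)/def2-SVP in the gas phase, and a barrier is counted from the minimum at the reactant end of the path. By bond order is meant the Wiberg bond order in the IAO basis. The bonds to watch are C8-S1 and C10-S1, the two that tie S1 into the ring. 1% into the stretch of the path in which the bonds change, the electronic energy at B3LYP-D3(BJ)/def2-SVP in the gas phase stands at 5.3 kcal/mol above the minimum at the reactant end of the path; C8-S1 is 1.85 Å long (bond order 0.71), C10-S1 is 1.94 Å long (0.66).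

Where does the transition state lie? The transition state comes at 53% of the stretch of the path in which the bonds change. The blind forecast that the transition state would be central does not hold: judged by how far the bond changes have come at the transition state, 66% on average (under 40% early, over 60% late), the transition state is late; the per cent of the stretch says where it lies on the way, which is another measure. The atoms to look at there are S1, C8 and C10. 53% into the stretch of the path in which the bonds change, the electronic energy at B3LYP-D3(BJ)/def2-SVP in the gas phase stands at 20.1 kcal/mol above the minimum at the reactant end of the path; C8-S1 is 2.25 Å long (bond order 0.34), C10-S1 is 2.54 Å long (0.19). At 53% of that stretch the path is not yet at its end: the energy there lies 7.2 kcal/mol above the minimum at the product end of the path. The calculation gives a reaction energy in electronic energy between the minima at the two ends of the path at B3LYP-D3(BJ)/def2-SVP in the gas phase that comes to 12.9 kcal/mol. The forecaster's guess of a strongly exothermic step does not hold at this level: the step is uphill.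

How high is the barrier? The step faces a barrier of 37.3 kcal/mol in electronic energy above the minimum at the reactant end of the path at ωB97M-V/def2-TZVP//B3LYP-D3(BJ)/def2-SVP in the gas phase. Right beside it stands a barrier of 20.1 kcal/mol in electronic energy above the minimum at the reactant end of the path at B3LYP-D3(BJ)/def2-SVP in the gas phase. The blind forecast of 26.0 kcal/mol for the barrier in electronic energy above the minimum at the reactant end of the path at B3LYP-D3(BJ)/def2-SVP in the gas phase lies 5.9 kcal/mol over the calculated value.

Do the two carbon-sulfur bonds change together or one after the other? C10-S1 is half changed at 35% of the stretch of the path in which the bonds change, and C8-S1 is half changed at 49% of that stretch. At the transition state, C10-S1 is further along than C8-S1. The blind forecast that C10-S1 would change before C8-S1 along the path has the numbers leaning its way: they put C10-S1 ahead, though not by enough on every measure for a firm call. Regarding the shape of the path, the forecast that the path would run in one stage holds: along the path the bonds change in one stage. This step's reaction energy is better taken from ωB97M-V/def2-TZVP, which on the same geometries gives +23.7 kcal/mol.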